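Let us begin at the reactant end of the path, before any bond has started to change. Here is the whole step as drawn, with its labels: `O=[C:4]=[CH:5]F.COC(=O)OC[CH:9]=[O:1]>>COC(=O)OC[C@@H:9]1[C@H:5](F)[C:4](=O)[O:1]1`. The step drawn here, read from left to right, is a [2+2] cycloaddition of a ketene with a carbonyl compound to a beta-lactone.

What do you have in front of you at this end? Two separate molecules. The ketene is `O=[C:4]=[CH:5]F`. Look at its two carbons. C4 carries two double bonds, one to its oxygen and one to C5, and nothing else. C5 carries one hydrogen and one fluorine atom.

The carbonyl compound is `COC(=O)OC[CH:9]=[O:1]`. Its reacting end is an aldehyde: C9 is double-bonded to O1 and carries one hydrogen. Next to C9 stands a methylene group, and that methylene is joined through an oxygen to a methyl carbonate group. The carbonate group takes part in none of the changes you are about to read.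

Where does all this end up? Read it off the product, `COC(=O)OC[C@@H:9]1[C@H:5](F)[C:4](=O)[O:1]1`. Every atom of both molecules is still there, in one molecule now. Follow its ring round: C9, C5, C4, O1, and back to C9. That makes a ring of four members.

So what has to change? Two bonds form, and none breaks. C5-C9 forms, a new bond between the fluorine-bearing carbon of the ketene and the aldehyde carbon. C4-O1 forms, a new bond between the other ketene carbon and the aldehyde oxygen. The remaining two changes are changes of order: C5-C4 drops to a single bond, and C9-O1 drops to a single bond. Both of these stay in the ring as its other two sides.

And what do the reacting atoms bear at the product end? C4 keeps its own oxygen as a carbonyl group outside the ring. C5 keeps its fluorine and its hydrogen. C9 keeps its hydrogen and the methylene with the carbonate group behind it. As drawn, C5 and C9 are both stereocentres in the product, each with its configuration given; in the reactants neither of them is one.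

Those four atoms, C4, C5, C9 and O1, are the ones to keep your eye on along the path.

At B3LYP-D3(BJ)/def2-SVP in the gas phase: electronic energies, counted from the complex of the two partners; a bond's progress is the share made of its change in Wiberg bond order between the path's two ends. The step has a barrier of 17.6 kcal/mol and a reaction energy of -36.8 kcal/mol. The saddle point in numbers: C5-C9 2.27 Å (bond order 0.27) and C4-O1 1.95 Å (bond order 0.30). 29%: so far, on the mean, the two forming bonds have come at the saddle point; over 342 steps of the class, computed alike, the median is 34%, and the middle eight tenths run from 29% to 41%: this step lies at the lower edge of that span, within a point of its end. Up to a reaction energy of -30.7 kcal/mol, their median, these steps make up the more downhill half, with saddle points at a median of 32%; the other half at 36%: 4 points apart, the more downhill half the less far along, but step by step the tie is weak (a correlation of +0.33 between reaction energy and progress; under +0.50): in this class the two halves do not part clearly; this step is of the more downhill half. Three classes, computed alike and ordered by their median reaction energies, each with that median and, behind it, the median of how far the bonds have come at its saddle points: a diimide reduction of an alkene, 222 steps: -71.4 kcal/mol, 21%; this step's class, 342 steps: -30.7 kcal/mol, 34%; a loss of dihydrogen from a cyclohexa-1,4-diene to an arene, 45 steps: -3.4 kcal/mol, 47%. A next step of this step's class has 7 points to allow for around the class's median: eight of ten or more of its steps keep within that.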